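`O=[S@:3]1[O:8][CH2:4][CH:2]=[CH:9][C@H:5]1c1ccccc1Cl`

The ring to start from has six members, S3, O8, C4, C2, C9 and C5, in that order round the sultine `O=[S@]1OCC=C[C@H]1c1ccccc1Cl`. Written out with its labels, the whole change is `O=[S@:3]1[O:8][CH2:4][CH:2]=[CH:9][C@H:5]1c1ccccc1Cl>>O=[S:3]=[O:8].Clc1ccccc1/[CH:5]=[CH:9]/[CH:2]=[CH2:4]`. The step drawn here, read from left to right, is a retro-hetero-Diels-Alder loss of sulfur dioxide from a sultine to a diene.

Walk round the ring from the sulfur. S3 is bonded to O8 and to C5 inside the ring, and it carries a second oxygen outside the ring, drawn doubly bonded. That gives the sulfur three neighbours in the sultine. O8 is joined to C4, a methylene carbon with two hydrogens and no other group. C4 is joined to C2, C2 is double-bonded to C9, and C9 is joined to C5. C2 and C9 each carry one hydrogen and nothing else. C5 is where the substituent sits: it holds one hydrogen and a chlorophenyl group, with the chlorine on the benzene-ring carbon next to the one attached to C5. So the aryl group stands on a reacting carbon, directly bonded to the carbon that is bonded to S3. S3 and C5 are both drawn with a defined configuration, and the products show neither stereocentre.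

Now the bonds. Two bonds break: C5-S3 and C4-O8. These are the two links that tie the sulfur and O8 into the ring, one from sulfur to the aryl-bearing carbon, the other a carbon-oxygen bond to the methylene carbon. No pair of atoms that was apart becomes bonded. The remainder is a reshuffle among bonds already there. C5-C9 rises to a double bond, C2-C4 rises to a double bond, and C9-C2 drops to a single bond. On the sulfur side, O8-S3 rises to a double bond.

One ring molecule goes in and two molecules come out. S3 leaves with O8 and the outer oxygen as sulfur dioxide, `O=S=O`. The four carbons C5, C9, C2 and C4 stay behind as an open chain, the diene `[CH2:4]=[CH:2]/[CH:9]=[CH:5]/c1ccccc1Cl`. One end of that chain is the bare methylene C4, and the other is C5 with its chlorophenyl group, drawn trans across C5-C9. In the calculation the transition state is endo, with the reacting atoms in a ring of six atoms.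

How far a bond has come means the share that it has made of its change in Wiberg bond order between the path's two ends; energies are electronic, at B3LYP-D3(BJ)/def2-SVP, in the gas phase, counted from the minimum at the reactant end of the path. 18.2 kcal/mol up to the saddle point, +6.4 kcal/mol from end to end of the path. The saddle point has C5-S3 at 2.37 Å (bond order 0.34) and C4-O8 at 1.89 Å (bond order 0.46). On the mean the two breaking bonds have come 56% of their way at the saddle point; the 276 steps of its class computed alike show a median of 55%, eight of ten between 53% and 57%: this step lies at the upper edge of that span, within a point of its end. Cut in two at their median reaction energy, +7.3 kcal/mol, these steps part so: the less uphill half has its saddle points at a median of 54%, the other half at 56%: in this class the bonds have come less far at the saddle points of the less uphill steps; this step is of the less uphill half. The 167 classes computed alike, cut in three by their median reaction energies: in the most downhill third (-107.9 kcal/mol to -35.0 kcal/mol) the classes' saddle points lie at a median of 26%, in the middle third at 39%, in the third at the uphill end (-7.8 kcal/mol to +38.4 kcal/mol) at 51%; this step's class, at +7.3 kcal/mol, is of the last third; for related steps textbooks know this direction, the more downhill the earlier the saddle point, as the Hammond postulate. On a next step of this step's class allow for 2 points to either side of the class's median: eight of ten or more of its steps lie within that; less far the less uphill that next step is.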